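A: One group separates the two reactants. In `CN[C:7]12N[N:3]1[C:9](N)=[CH:4]2` a methylamino group is attached to C7, and in `C=C[C:7]12N[N:3]1[C:9](N)=[CH:4]2` a vinyl group takes that place. The fused bicyclic skeleton, the ring nitrogens and the amino group on C9 are untouched.

B: Where does C7 stand relative to the reacting atoms?

A: It is one of them. C7 is a bridgehead shared by the two small rings, and the fusion bond C7-N3 breaks in this step. What is left is a five-membered ring, `CNc1cc(N)n[nH]1` for one member and `C=Cc1cc(N)n[nH]1` for the other. The varied group sits directly on an atom that gives up a bond.

B: Then the open questions. How high is each barrier? How does charge distribute over C7 and N3 when their bond opens? Where along the path does each saddle point lie, and where does each step end?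

A: Energies need a convention at this point: what follows is electronic energy at ωB97M-V/def2-TZVP on geometries from B3LYP-D3(BJ)/def2-SVP in the gas phase wherever nothing else is named, with each barrier counted from the minimum at the reactant end of the path. For the barriers, going from the vinyl member to the methylamino member lowers the barrier in electronic energy above the minimum at the reactant end of the path at ωB97M-V/def2-TZVP//B3LYP-D3(BJ)/def2-SVP in the gas phase by 12.7 kcal/mol, from 19.2 kcal/mol to 6.5 kcal/mol.

B: Now the two transition states. The bond to ask about is C7-N3, and the varied group is on its carbon end. What sits on C7?

A: A word on definitions: the charges are IAO charges and the bond orders are of Wiberg's kind, in the IAO basis, at B3LYP-D3(BJ)/def2-SVP. On the carbon, the charge on C7 at the transition state of the methylamino member, 0.35 e, is more positive than that at the transition state of the vinyl member, 0.30 e.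

B: And the nitrogen end of that bond?

A: The methylamino saddle point shows a charge of -0.42 e on N3 at the transition state of the methylamino member. The vinyl saddle point shows a charge of -0.40 e on N3 at the transition state of the vinyl member.

B: I leave those two values side by side. Where on the path do the saddle points lie?

A: By the computed position, the transition state of the methylamino member is central. For the other, the transition state of the vinyl member is late.

B: Whether that is still one and the same transition state is for each reader to weigh. Where do the two steps end?

A: At the product end, the reaction energy in electronic energy between the minima at the two ends of the path at ωB97M-V/def2-TZVP//B3LYP-D3(BJ)/def2-SVP in the gas phase for the vinyl member, -75.2 kcal/mol, is lower than that for the methylamino member, -72.6 kcal/mol.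

B: One thing remains. What do the barriers look like at the level of the geometries themselves?

A: There the methylamino member has a 4.7 kcal/mol barrier in electronic energy above the minimum at the reactant end of the path at B3LYP-D3(BJ)/def2-SVP in the gas phase for the methylamino member.

B: And the vinyl member?

A: The vinyl member has a 16.3 kcal/mol barrier in electronic energy above the minimum at the reactant end of the path at B3LYP-D3(BJ)/def2-SVP in the gas phase for the vinyl member.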